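How far along its path does the saddle point of this step lie, and where does that place the step among the steps of its class? The ring of atoms in which the bonds change is found in the reaction as drawn, `CC(C)(C)OC(=O)[CH:3]=[N+:6]=[N-:5].Cl[C:2]#[CH:7]>>CC(C)(C)OC(=O)[C@H:3]1[N:6]=[N:5][C:2](Cl)=[CH:7]1`: at the saddle point the reacting atoms C3, N6, N5, C2 and C7 form a ring of five atoms. As drawn, from left to right, this step is a 1,3-dipolar cycloaddition of a diazo compound to an alkyne.

One reactant, `CC(C)(C)OC(=O)[CH:3]=[N+:6]=[N-:5]`, is tert-butyl diazoacetate. Its three reacting atoms form a chain from C3 through N6 to N5: C3 is doubly bonded to N6, and N6 is doubly bonded to N5. N6 carries the formal positive charge and N5 the formal negative charge. C3 bears one hydrogen and the ester group. The carbonyl carbon of that group is bonded directly to C3, and its single-bonded oxygen carries the tert-butyl group. The other reactant, `[CH:7]#[C:2]Cl`, is chloroacetylene. Its two reacting atoms are joined by a triple bond: C2 bears the chlorine atom and C7 bears a hydrogen.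

Two bonds form. C3-C7 forms between the ester-bearing carbon of the diazo compound and the hydrogen-bearing carbon of the alkyne. N5-C2 forms between the terminal nitrogen and the chlorine-bearing carbon. C3-N6 drops to a single bond. C7-C2 drops to a double bond. N6-N5 is drawn as a double bond on both sides of the arrow.

The product, `CC(C)(C)OC(=O)[C@@H:3]1[CH:7]=[C:2](Cl)[N:5]=[N:6]1`, carries no formal charges. Its five-membered ring runs from C3 to N6, N5, C2 and C7, and back to C3, with the two nitrogen atoms adjacent. The ester group stays on C3, which keeps its hydrogen and is bonded in the ring to N6 and C7. The chlorine atom stays on C2, which stands next to N5 and C7. C7 keeps its hydrogen and lies between the two substituted ring carbons. C3 is the one ring atom with four single bonds, and the product is drawn with one configuration there.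

Energies are electronic, at B3LYP-D3(BJ)/def2-SVP in the gas phase, counted from the complex of the two partners; how far a bond has come means the share made of its change in Wiberg bond order between the path's two ends. 21.2 kcal/mol up to the saddle point, -44.4 kcal/mol from end to end of the path. The saddle point in numbers: C3-C7 2.23 Å (bond order 0.30) and N5-C2 2.30 Å (bond order 0.25). At the saddle point the two forming bonds have come 27% of their way on the mean; its class, 233 steps computed alike, has a median of 27%, with eight of ten from 23% to 30%: this step lies inside that span. These steps split at their median reaction energy, -44.0 kcal/mol: the more downhill half has its saddle points at a median of 25%, the other half at 28%: in this class the bonds have come less far at the saddle points of the more downhill steps; this step is of the more downhill half. Three classes computed alike, in the order of their median reaction energies, each with that median and with the median of how far the bonds have come at its saddle points: this step's class, 233 steps: -44.0 kcal/mol, 27%; a [3,3]-sigmatropic rearrangement of an allylic imidate to an amide (the Overman type), 90 steps: -19.1 kcal/mol, 45%; a loss of dihydrogen from a five-membered ring (a 1,4-elimination across the ring), 128 steps: +10.1 kcal/mol, 47%.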